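`COc1ccc([C:2]2=[CH:3][S:7][C@@H:6]2C)cc1>>COc1ccc(/[C:2]([CH:3]=[S:7])=[CH:6]\C)cc1`

`CC(C)[C:2]1=[CH:3][S:7][C@H:6]1C>>CC(C)/[C:2]([CH:3]=[S:7])=[CH:6]\C`

One class holds both reactions shown: taken from left to right as drawn, either one is a four-electron ring opening of a 2H-thiete.

One group is swapped between the two drawings: the 4-methoxyphenyl member carries a 4-methoxyphenyl group on C2, and the isopropyl member carries an isopropyl group on that same carbon. On the left-hand side of each reaction stands a four-membered ring of three carbons and one sulfur, made up of C2, C3, S7 and C6, with a methyl group on C6 and a double bond between C2 and C3. On the right-hand side of each stands an open-chain molecule: a thioaldehyde end at C3 and S7, and an alkene between C2 and C6. For both members, S7-C6 breaks. S7-C3 rises to a double bond, C2-C6 rises to a double bond, and C3-C2 drops to a single bond. C6, a stereocentre on the left-hand side, is a doubly bonded carbon on the right-hand side. The changed group sits directly on C2, an atom whose bonds change, on both sides. On the left-hand side C2 is a ring atom; on the right-hand side it is the chain carbon that joins the thioaldehyde carbon C3 to the alkene carbon C6.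

The reaction energies compared come from the single level B3LYP-D3(BJ)/def2-SVP, for the gas phase; reaction energies are ranked with their signs, the more negative being the lower, and not ranked at 1.0 kcal/mol or less apart; right-hand side less left-hand side, taken between the reactant and the product, each at its lowest located minimum: that is either member's reaction energy; the structures of reactants and products were optimised once, at B3LYP-D3(BJ)/def2-SVP, and their harmonic frequencies come from that level too; in the free energies the temperature is 298.15 K and each molecule is an ideal gas at 1 atm.

The reaction energies in electronic energy are -4.3 kcal/mol (the 4-methoxyphenyl member) and -7.3 kcal/mol (the isopropyl member): a difference of 3.0 kcal/mol, and the isopropyl member lies lower.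

In free energy the reaction energy of the 4-methoxyphenyl member is -5.4 kcal/mol and that of the isopropyl member -8.2 kcal/mol: the isopropyl member is lower in reaction energy by 2.8 kcal/mol.

The isopropyl member's reaction energy less the 4-methoxyphenyl member's equals the energy of an exchange on paper, in which the isopropyl member's reaction runs forwards and the 4-methoxyphenyl member's backwards.

As the kind of energy changes, the 4-methoxyphenyl member's reaction energy shifts by -1.1 kcal/mol, the isopropyl member's by -0.9 kcal/mol; with its sign, the difference is -3.0 kcal/mol before and -2.8 kcal/mol after the change, 0.2 kcal/mol apart.

In this class, where 87 pairs of 82 reactions are counted, a reaction energy shifts by 0.7 kcal/mol in the median, a difference by 0.3 kcal/mol (sizes only); eight in ten differences change by 0.7 kcal/mol at most; for the 64 pairs that can be ranked in electronic energy, the ranking in free energy is the same in 63, reversed in none and too close to call in 1; this pair is one of the pairs counted for the class.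

If a pair is a new one of this class, the difference in electronic energy serves as the estimate in free energy, to within 0.7 kcal/mol eight times out of ten; in 63 of the 64 ranked pairs the lower member stays the same; single reaction energies are shifted at least twice as much, 0.7 kcal/mol against 0.3 kcal/mol in the median; agreement between the two settings is counted; the accuracy of the harmonic treatment is a separate matter.

Carried over unchanged, this pair's difference would be off by 0.2 kcal/mol, within the 0.7 kcal/mol allowed; in electronic energy as in free energy, the lower reaction energy belongs to the isopropyl member.

How often such an estimate holds was counted on some computed cases of the class; for further cases it may hold less often.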